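In the step `CCC[CH2:5][OH:9].CC(C)[N:7]=[CH2:1]>>CCC[CH:5]=[O:9].CC(C)[NH:7][CH3:1]`, C5 bears the hydroxyl oxygen O9, a propyl chain and the hydrogen H5, while N7 of the partner bears an isopropyl group and is double-bonded to C1, a methylene end. The step drawn here, read from left to right, is an uncatalysed transfer of two hydrogens from an alcohol to an imine. Read from the drawing, H5-C5 and O9-H9 break, while H5-C1 and H9-N7 form. C5-O9 rises to a double bond and C1-N7 drops to a single bond. H5 thus travels from C5 to C1, and H9 travels from O9 to N7.

The forecaster reasoned that stripping two hydrogens from the alcohol would cost energy. It reasoned that adding them to the imine would release energy. The forecaster thought the bare carbon C1 would leave the double bond poorly stabilised, so that saturating it should repay more than forming the carbonyl would cost. The forecaster concluded that the reaction should release energy overall. The forecaster expected the hydride-like shift from C5 to C1 to be demanding because the two carbons would have to approach closely with no acid or metal to polarise the imine. It reasoned that the basic nitrogen would help by pulling H9 early, and that the open end at C1 should ease the approach. The forecaster judged that the demands should outweigh this help.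

Here the level is ωB97M-V/def2-TZVP//B3LYP-D3(BJ)/def2-SVP in the gas phase, energies are told in electronic energy and a barrier is measured from the separated molecules, save where something else is named. How high is the saddle point? The calculation gives a barrier of 28.3 kcal/mol in electronic energy above the separated molecules at ωB97M-V/def2-TZVP//B3LYP-D3(BJ)/def2-SVP in the gas phase. The blind forecast of 34.0 kcal/mol for the barrier in electronic energy above the separated molecules at ωB97M-V/def2-TZVP//B3LYP-D3(BJ)/def2-SVP in the gas phase was 5.7 kcal/mol too high.

Where does the count begin? The same saddle point also carries a barrier of 37.0 kcal/mol in electronic energy above the complex of the two partners at ωB97M-V/def2-TZVP//B3LYP-D3(BJ)/def2-SVP in the gas phase. Counted from the complex of the two partners the barrier in electronic energy at B3LYP-D3(BJ)/def2-SVP in the gas phase is 12.6 kcal/mol higher than counted from the separated molecules. One caution: in a basis of this size each partner borrows the other's basis functions once the two are close, which lowers the complex and the transition state by a few kcal/mol against the separated molecules (basis-set superposition).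

Now the level of theory. Level after level on the same structures (the saddle point and the minima on both sides, from B3LYP-D3(BJ)/def2-SVP), the barrier in electronic energy above the separated molecules in the gas phase reads 17.5 kcal/mol at B3LYP-D3(BJ)/def2-SVP, 25.2 kcal/mol at M06-2X/6-31G(d), 28.0 kcal/mol at M06-2X/def2-TZVP, 20.5 kcal/mol at PBE0-D3(BJ)/def2-TZVP and 28.3 kcal/mol at ωB97M-V/def2-TZVP. Set against the geometry's own level, from B3LYP-D3(BJ)/def2-SVP to M06-2X/6-31G(d)//B3LYP-D3(BJ)/def2-SVP the barrier, counted from the separated molecules, rises by 7.7 kcal/mol; both barriers are in electronic energy in the gas phase. Likewise, from B3LYP-D3(BJ)/def2-SVP to M06-2X/def2-TZVP//B3LYP-D3(BJ)/def2-SVP the barrier, counted from the separated molecules, rises by 10.5 kcal/mol; both barriers are in electronic energy in the gas phase. In the same way, from B3LYP-D3(BJ)/def2-SVP to PBE0-D3(BJ)/def2-TZVP//B3LYP-D3(BJ)/def2-SVP the barrier, counted from the separated molecules, rises by 3.0 kcal/mol; both barriers are in electronic energy in the gas phase.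

The last question is where the step leads. The path closes with a reaction energy of -2.9 kcal/mol in electronic energy between the minima at the two ends of the path at ωB97M-V/def2-TZVP//B3LYP-D3(BJ)/def2-SVP in the gas phase. The step also has a reaction energy of -8.1 kcal/mol in electronic energy between the separate, relaxed molecules of the two sides at ωB97M-V/def2-TZVP//B3LYP-D3(BJ)/def2-SVP in the gas phase. The blind forecast of -6.0 kcal/mol for the reaction energy in electronic energy between the separate, relaxed molecules of the two sides at ωB97M-V/def2-TZVP//B3LYP-D3(BJ)/def2-SVP in the gas phase was 2.1 kcal/mol too high.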